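`Fc1cc(F)cc(C[N+:7]([B-:4](F)(F)[CH2:6][CH:3]=[CH2:9])=[CH2:5])c1`

Two fluorine atoms and an allyl chain sit on boron B4, and a methylene end and a benzyl group sit on nitrogen N7, in the step `Fc1cc(F)cc(C[N+:7]([B-:4](F)(F)[CH2:6][CH:3]=[CH2:9])=[CH2:5])c1>>Fc1cc(F)cc(C[N:7]([B:4](F)F)[CH2:5][CH2:9][CH:3]=[CH2:6])c1`. As drawn, from left to right, this step is a transfer of the allyl group from boron to the imine carbon within the adduct of an allylborane with an imine, over a ring of six, giving an aminoborane. The reactant carries a formal positive charge on N7 and a formal negative charge on B4, and a single bond, B4-N7, joins these two centres. B4 has four neighbours: its two fluorine atoms, N7 and C6. N7 has three: B4, C5 through a double bond, and the benzylic carbon, whose aromatic ring bears two fluorine atoms, both meta to that carbon. C5, the imine carbon, bears two hydrogen atoms. The allyl chain runs from C6, a methylene carbon bound to boron, through C3, which bears one hydrogen atom, to C9, a terminal methylene carbon joined to C3 by a double bond. The reacting atoms form a chair at the saddle point. C9-C5 forms and C6-B4 breaks. Within the chain, C3-C6 rises to a double bond and C9-C3 drops to a single bond, and N7-C5 drops to a single bond as well. In the aminoborane, B4 has three neighbours, N7 and its two fluorine atoms, and neither B4 nor N7 bears a formal charge. C5 is now a methylene carbon between N7 and C9, and C6 is the methylene end of a new terminal double bond. In this class one molecule passes through the saddle point; level, geometries and harmonic frequencies: B3LYP-D3(BJ)/def2-SVP; an ideal gas, 298.15 K, 1 atm; barriers count from the reactant at its lowest located minimum. The Gibbs free energy of activation is the electronic barrier plus the changes in zero-point energy and thermal enthalpy, plus the entropy term, which is minus the temperature times the change in entropy. In free energy the barrier of this step reads 6.1 kcal/mol, in electronic energy 4.9 kcal/mol: they differ by the correction, +1.2 kcal/mol. The entropy term alone comes to +1.6 kcal/mol: a single molecule keeps its translation and nearly all its rotation on the way to the saddle point. Among 192 steps of this class the correction runs from +1.0 kcal/mol to +2.4 kcal/mol in four cases of five, with +1.6 kcal/mol as its median; the step told here lies inside that range. Once 1.6 kcal/mol was added, the electronic barrier came within the margin, 0.8 kcal/mol, of the barrier in free energy in at least four of five counted steps; estimate a further step likewise. On this step the rule predicts 6.5 kcal/mol, the calculation finds 6.1 kcal/mol, 0.4 kcal/mol away, inside the margin.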